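Six atoms close the ring in which the bonds change at the saddle point of `C/[CH:4]=[CH:7]/[CH:8]=[CH:3]/Cl.CCC[CH:1]=[O:2]>>CCC[C@H:1]1[C@@H:4](C)[CH:7]=[CH:8][C@@H:3](Cl)[O:2]1`: C4, C7, C8 and C3 from one molecule, C1 and O2 from the other. The transition state is endo, with the propyl group as the reference. The step drawn here, read from left to right, is a hetero-Diels-Alder reaction of a diene with a heterodienophile.

Reading the drawn structures, C4-C1 and C3-O2 are the two new bonds. C7-C8 rises to a double bond. C4-C7 drops to a single bond, C8-C3 drops to a single bond, and C1-O2 drops to a single bond. C4 carries the methyl group, C3 carries the chlorine and C1 carries the propyl chain. The drawn product is a six-membered ring in which O2 stands between C1 and C3, and it has three stereocentres, at C1, C4 and C3.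

The saddle point and the minima on both sides were optimised at B3LYP-D3(BJ)/def2-SVP, and every other level here is a single point on those geometries. The structures stay fixed, and each number belongs to the level that it names. Which way does each level shift the barrier from the value at the geometry's own level, and by how much? How high does the barrier stand at each level? What does the reaction energy come to at the same levels?

What follows is electronic energy at B3LYP-D3(BJ)/def2-SVP in the gas phase, with each barrier counted from the separated molecules, wherever nothing else is named.

Two of the levels differ from the geometry's own in the basis set alone. With B3LYP-D3(BJ)/def2-SVP as the reference, B3LYP-D3(BJ)/6-31G(d)//B3LYP-D3(BJ)/def2-SVP moves the barrier, counted from the separated molecules, by no more than 0.5 kcal/mol, in electronic energy in the gas phase: the two values count as about the same. For the second of these two, with B3LYP-D3(BJ)/def2-SVP as the reference, B3LYP-D3(BJ)/def2-TZVP//B3LYP-D3(BJ)/def2-SVP gives a barrier, counted from the separated molecules, that is 3.2 kcal/mol higher, in electronic energy in the gas phase. The other two levels carry a different functional. Turning to the first of them, with B3LYP-D3(BJ)/def2-SVP as the reference, M06-2X/6-311+G(d,p)//B3LYP-D3(BJ)/def2-SVP gives a barrier, counted from the separated molecules, that is 3.0 kcal/mol higher, in electronic energy in the gas phase. For the second, with B3LYP-D3(BJ)/def2-SVP as the reference, ωB97X-D/def2-SVP//B3LYP-D3(BJ)/def2-SVP gives a barrier, counted from the separated molecules, that is 3.2 kcal/mol higher, in electronic energy in the gas phase.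

What, then, are the barriers themselves? The barrier in electronic energy above the separated molecules in the gas phase, always with the saddle point and the minima on both sides as optimised at B3LYP-D3(BJ)/def2-SVP, comes to 22.2 kcal/mol at B3LYP-D3(BJ)/def2-SVP, 21.7 kcal/mol at B3LYP-D3(BJ)/6-31G(d), 25.4 kcal/mol at B3LYP-D3(BJ)/def2-TZVP, 25.2 kcal/mol at M06-2X/6-311+G(d,p) and 25.4 kcal/mol at ωB97X-D/def2-SVP.

The product side remains, taken in the same order of levels. How much energy separates the product from the two reactants? The reference value is a reaction energy of -27.6 kcal/mol at B3LYP-D3(BJ)/def2-SVP in the gas phase, in electronic energy, between the separate, relaxed molecules of the two sides. The first single point comes to a reaction energy of -27.0 kcal/mol at B3LYP-D3(BJ)/6-31G(d)//B3LYP-D3(BJ)/def2-SVP in the gas phase, in electronic energy, between the separate, relaxed molecules of the two sides. The second gives a reaction energy of -19.7 kcal/mol at B3LYP-D3(BJ)/def2-TZVP//B3LYP-D3(BJ)/def2-SVP in the gas phase, in electronic energy, between the separate, relaxed molecules of the two sides. The third yields a reaction energy of -29.6 kcal/mol at M06-2X/6-311+G(d,p)//B3LYP-D3(BJ)/def2-SVP in the gas phase, in electronic energy, between the separate, relaxed molecules of the two sides. The fourth gives a reaction energy of -32.2 kcal/mol at ωB97X-D/def2-SVP//B3LYP-D3(BJ)/def2-SVP in the gas phase, in electronic energy, between the separate, relaxed molecules of the two sides.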